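A formyl group and a secondary butyl group share one nitrogen in the step `CC[C@@H](C)[NH:5][CH:4]=O>>CC[C@@H](C)[N:5]=[C:4]=O.[H][H]`. The reactant is a secondary formamide, and the products are an isocyanate and molecular hydrogen. What is called its class here: steps of two public data sets, computed anew, whose bonds form, break and change in order between the same elements and in the same pattern as this one's.

C4 is the carbon of the formyl group: it bears H4, a doubly bonded oxygen and N5. N5 bears H5, C4 and the branching carbon of the butyl group. That carbon stands next to N5 and is a stereocentre, with a hydrogen, a methyl group and an ethyl group on it. None of its bonds changes in this step, and its configuration is drawn unchanged on the product side. The two hydrogens that react sit on neighbouring atoms, H4 on C4 and H5 on N5, and no other hydrogen stands on either atom. No formal charge is drawn on any atom on either side of the reaction.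

The C4-H4 bond breaks and the N5-H5 bond breaks, and the new bond H5-H4 forms between the two departing hydrogens, which leave as a separate molecule. N5-C4 rises to a double bond. At the saddle point the reacting atoms N5, C4, H4 and H5 form a ring of four atoms. In the new molecule C4 bears two double bonds, one to N5 and one to the oxygen, and N5 bears the butyl group as its single other substituent.

Counted from the minimum at the reactant end of the path: electronic energies, gas phase, geometries from B3LYP-D3(BJ)/def2-SVP throughout. 81.7 kcal/mol at B3LYP/def2-SVP, 81.7 kcal/mol at B3LYP-D3(BJ)/def2-SVP: this step's barrier moves by 0.0 kcal/mol between the two. Among the 52 steps of its class computed alike the median move is -0.4 kcal/mol; between -0.8 kcal/mol and -0.1 kcal/mol lie eight of ten: this step lies over the upper end of that span. A small median move, -0.4 kcal/mol: what counts on a next step of this class computed alike is the allowance, 0.4 kcal/mol around the barrier at B3LYP/def2-SVP with the median added: it held in eight of ten or more of these steps. For this step the sum is 81.3 kcal/mol and the barrier at B3LYP-D3(BJ)/def2-SVP 81.7 kcal/mol: 0.4 kcal/mol apart, within the allowance; the allowance is the longer of the span's two sides, so a step beyond the span's nearer end can still lie within the allowance; with nothing added the two barriers lie 0.0 kcal/mol apart; this step is one of the 52 steps counted.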